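What happens to the barrier of the step `F[B-:4](F)([CH2:1][CH:8]=[CH2:9])[N+:7](CC1CCC1)=[CH2:6]>>F[B:4](F)[N:7](CC1CCC1)[CH2:6][CH2:9][CH:8]=[CH2:1]`, in which C9-C6 must be made and C1-B4 must be broken, and where does that barrier stand in its class?

As drawn, from left to right, this step is a transfer of the allyl group from boron to the imine carbon within the adduct of an allylborane with an imine, over a ring of six, giving an aminoborane.

The reactant carries a formal negative charge on B4 and a formal positive charge on N7, and these two atoms are bonded to each other. B4 also bears two fluorine atoms and the allyl group, tied through its methylene carbon C1, while C8 and the terminal methylene carbon C9 share the double bond of that group. N7 bears a cyclobutylmethyl group and is double-bonded to the methylene carbon C6. The new bond C9-C6 forms between the two methylene ends, and C1-B4 breaks. C8-C1 rises to a double bond, while C9-C8 and N7-C6 each drop to a single bond. In the product, B4 has three neighbours, the two fluorine atoms and N7, and neither B4 nor N7 carries a formal charge. N7 holds the cyclobutylmethyl group and a four-carbon chain running through C6, C9 and C8 to C1, with its double bond at the C1 end. At the saddle point the six reacting atoms B4, C1, C8, C9, C6 and N7 lie in a boat.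

The level is B3LYP-D3(BJ)/def2-SVP throughout, and the kind of energy is electronic; a barrier is counted from the reactant at its lowest located minimum; the structures are the gas-phase ones throughout, and a solvent model is laid on them in single-point calculations. This step's barrier stands at 11.8 kcal/mol in the gas phase and at 14.7 kcal/mol in a conductor-like polarizable continuum model of acetonitrile: a change of +2.9 kcal/mol. Among the steps counted for the class, 192 in all, the barrier shifts by a median of +2.0 kcal/mol, in eight of ten steps by +1.1 kcal/mol to +3.1 kcal/mol; this step belongs to those counted and lies within that span. Turning to a further step of this class, the barrier in the gas phase plus 2.0 kcal/mol serves as the estimate of the one in the conductor-like model of acetonitrile; the margin that goes with the estimate is 1.1 kcal/mol, the span's greatest distance from the median; such a margin leaves the continuum model's own error aside; with 1.1 kcal/mol of margin on 2.0 kcal/mol, eight cases of ten share the sign of the shift, while its size runs from +1.1 kcal/mol to +3.1 kcal/mol: which way is settled, how far is not. With this step's own numbers the rule reads 11.8 kcal/mol plus 2.0 kcal/mol, or 13.8 kcal/mol; the barrier computed in the conductor-like model of acetonitrile is 14.7 kcal/mol; the gap, 0.9 kcal/mol, lies inside the margin; had nothing been added, 2.9 kcal/mol would lie between the two.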